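Let us start with what stands on the board: `CC[c:2]1o[cH:5][cH:7][cH:9]1.Clc1ccccc1[CH:6]=[O:1]>>CC[C@:2]12O[C@H:5]([CH:7]=[CH:9]1)[O:1][C@@H:6]2c1ccccc1Cl`. On the left we have a five-membered ring holding one oxygen. The ethyl group sits on C2, and C5, at the other side of the ring oxygen, carries a hydrogen. C9 and C7 lie between them along the carbon edge of the ring. On the right, C6 is the aldehyde carbon, with O1 as its oxygen, and C6 also bears a benzene ring with a chlorine right next to the point of attachment. C2-C6 forms and C5-O1 forms, so two bonds must form. C6-O1 drops to a single bond, and in the same step C9-C7 rises to a double bond.

As drawn, from left to right, this step is a hetero-Diels-Alder reaction of a diene with a heterodienophile.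

From these structures one would expect a hard climb. The forecaster reasoned that the ring would give up its cyclic conjugation. It judged that an aldehyde without a catalyst would be a poor partner. The forecaster argued that the bonding as drawn would run against the ring's natural polarization and would gain little from charge matching. The forecaster reasoned that the product would trade a strong carbonyl pi bond and the ring's conjugation for two sigma bonds. It expected the product to lie above the separated molecules.

Before any number, we settle the count: unless something else is named, barriers are counted from the separated molecules and given in electronic energy, in the gas phase, at ωB97M-V/def2-TZVP//B3LYP-D3(BJ)/def2-SVP. The calculation finds a barrier of 22.2 kcal/mol above the separated molecules, in electronic energy at ωB97M-V/def2-TZVP//B3LYP-D3(BJ)/def2-SVP in the gas phase. The blind forecast of 34.0 kcal/mol for the barrier in electronic energy above the separated molecules at ωB97M-V/def2-TZVP//B3LYP-D3(BJ)/def2-SVP in the gas phase proved 11.8 kcal/mol too high.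

Now we walk through the kinds of energy for this same saddle point. With zero-point energy in the count we have a barrier of 23.6 kcal/mol above the separated molecules, in electronic energy with zero-point energy at ωB97M-V/def2-TZVP//B3LYP-D3(BJ)/def2-SVP in the gas phase. The enthalpy of activation is the enthalpy difference between the saddle point and its starting point: electronic energy plus zero-point and thermal energy and the pressure-volume term. For that quantity we write down a barrier of 22.8 kcal/mol above the separated molecules, in enthalpy at ωB97M-V/def2-TZVP//B3LYP-D3(BJ)/def2-SVP in the gas phase. Free energy brings us to a barrier of 37.7 kcal/mol above the separated molecules, in free energy (harmonic, 1 atm) at ωB97M-V/def2-TZVP//B3LYP-D3(BJ)/def2-SVP in the gas phase. The low modes get a treatment of their own in a barrier of 38.2 kcal/mol above the separated molecules, in free energy (low modes after Grimme, 1 atm) at ωB97M-V/def2-TZVP//B3LYP-D3(BJ)/def2-SVP in the gas phase. A change of standard state brings a barrier of 35.8 kcal/mol above the separated molecules, in free energy (harmonic, 1 M) at ωB97M-V/def2-TZVP//B3LYP-D3(BJ)/def2-SVP in the gas phase. With both changes in place we arrive at a barrier of 36.3 kcal/mol above the separated molecules, in free energy (low modes after Grimme, 1 M) at ωB97M-V/def2-TZVP//B3LYP-D3(BJ)/def2-SVP in the gas phase.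

Where do we start counting? The two partners can also meet in a complex, and that minimum is a starting point of its own. From there the calculation has a barrier of 27.9 kcal/mol above the complex of the two partners, in electronic energy at ωB97M-V/def2-TZVP//B3LYP-D3(BJ)/def2-SVP in the gas phase. The same complex, with the low modes treated as before, carries a barrier of 30.6 kcal/mol above the complex of the two partners, in free energy (low modes after Grimme, 1 atm) at ωB97M-V/def2-TZVP//B3LYP-D3(BJ)/def2-SVP in the gas phase.

Now we follow the step to its end. The step has a reaction energy that comes to 1.1 kcal/mol between the separate, relaxed molecules of the two sides, in electronic energy at ωB97M-V/def2-TZVP//B3LYP-D3(BJ)/def2-SVP in the gas phase. The blind forecast of 4.0 kcal/mol for the reaction energy in electronic energy between the separate, relaxed molecules of the two sides at ωB97M-V/def2-TZVP//B3LYP-D3(BJ)/def2-SVP in the gas phase proved 2.9 kcal/mol too high. The path has a reaction energy that comes to 6.7 kcal/mol between the minima at the two ends of the path, in electronic energy at ωB97M-V/def2-TZVP//B3LYP-D3(BJ)/def2-SVP in the gas phase. The path also shows a reaction energy that comes to 13.9 kcal/mol between the minima at the two ends of the path, in electronic energy at B3LYP-D3(BJ)/def2-SVP in the gas phase.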